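Begin at the reactant end of the path, before any bond has started to change. Here is the step as drawn: `C[C@H:7]1[O:3][CH:9]=[C:1]1Br>>C/[CH:7]=[C:1](\Br)[CH:9]=[O:3]`. What do you have on the left? A ring of four atoms, three carbons and one oxygen, with one carbon-carbon double bond inside it. Walk round it with the labels. O3 is bonded to C7 and to C9. C9 is joined to C1 by the double bond, and C1 is joined back to C7, which closes the ring. And on the right? An open chain, with the same four atoms in a row: C7, C1, C9, O3, and O3 stands at the end as a carbonyl oxygen. As drawn, from left to right, this step is a four-electron ring opening of a 2H-oxete.

So what has to change between the two drawings? Go through them bond by bond. O3-C7 breaks. It is the one bond that is lost, and the ring goes with it. O3-C9 rises to a double bond. C1-C7 rises to a double bond. C9-C1 drops to a single bond. Which bonds form between atoms that were apart on the left? None: those three links are all present in the reactant, and each of them changes its order.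

What does the step carry at its reacting atoms? Take them one at a time. C7 bears a methyl group and a hydrogen, and it is the one stereocentre on the left. On the right it is a carbon of the double bond to C1, with the same methyl group and hydrogen on it. C9 bears a hydrogen, and on the right it is the carbon of the aldehyde end, joined to O3 and C1. O3 bears no substituent at all: it has its two ring bonds on the left and its double bond to C9 on the right. C1 bears the bromine, on both sides of the arrow. And where do the two groups stand relative to the bond that breaks? The bromine sits on C1, right next to C7, and the methyl group sits on C7 itself.

At B3LYP-D3(BJ)/def2-SVP in the gas phase: electronic energies, counted from the minimum at the reactant end of the path; a bond's progress is the share made of its change in Wiberg bond order between the path's two ends. 22.9 kcal/mol up to the saddle point, -29.5 kcal/mol from end to end of the path. The saddle point has O3-C7 at 1.99 Å (bond order 0.51). At the saddle point the breaking bond has come 46% of its way; its class, 209 steps computed alike, has a median of 48%, with eight of ten from 45% to 57%: this step lies at the lower edge of that span, within a point of its end. Halved at the median of their reaction energies, -27.6 kcal/mol, these steps show a median of 48% at the saddle points of the more downhill half and of 50% in the other half: 2 points apart, the more downhill half the less far along, but step by step the tie is weak (a correlation of +0.23 between reaction energy and progress; under +0.50): in this class the two halves do not part clearly; this step is of the more downhill half. Over 87 classes computed alike the classes' saddle points lie at a median of 27% in the most downhill third of the classes, by their median reaction energies (-107.9 kcal/mol to -31.5 kcal/mol), of 39% in the middle third and of 51% in the third at the uphill end (-9.5 kcal/mol to +39.7 kcal/mol); this step's class, at -27.6 kcal/mol, stands in the middle third; for related steps textbooks know this direction, the more downhill the earlier the saddle point, as the Hammond postulate. In this step's class the bonds have come within 9 points of the class's median in eight of ten or more of the steps: so much to allow for on a next step of the class.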